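In the azide `C=CC[N:9]=[N+:6]=[N-:5]`, N9 carries an allyl group through that group's methylene carbon, N6 in the middle of the chain bears a formal positive charge, and the end atom N5 bears a formal negative charge and no substituent. In the alkyne `Fc1cccc([C:3]#[CH:7])c1`, C3 carries a phenyl ring with a fluorine meta to the alkyne, and C7 is the terminal carbon, with one hydrogen. The product side holds one molecule, the triazole `C=CC[n:9]1[n:6][n:5][c:3](-c2cccc(F)c2)[cH:7]1`.

As drawn, from left to right, this step is a 1,3-dipolar cycloaddition of an azide to an alkyne.

Which bonds are new on the product side? Two bonds form: N9-C7 joins the allyl-bearing nitrogen to the terminal carbon, and N5-C3 joins the end nitrogen to the aryl-bearing carbon. These new bonds close a five-membered ring of N9, N6, N5, C3 and C7.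

Which bonds are gone? None is drawn as broken, and no atom leaves its partner. C7-C3, drawn triple on the left, is a ring bond on the right. N9-N6 and N6-N5, drawn as double bonds of the azide chain on the left, are ring bonds on the right as well.

What of the formal charges on the chain? The triazole as drawn carries none on N6 or N5.

How do the two substituted ring atoms stand to each other? N9 and C3 are separated by C7 on one side and by N6 and N5 on the other.

Electronic energies in the gas phase are used throughout; the two levels differ in how the energy is computed, not in the structures: the geometries are those of B3LYP-D3(BJ)/def2-SVP; each reaction energy is taken between the separate, relaxed molecules of the two sides.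

This step's reaction energy reads -72.9 kcal/mol at M06-2X/def2-TZVP and -76.1 kcal/mol at ωB97M-V/def2-TZVP, a shift of -3.2 kcal/mol.

Among the 427 steps counted for this class, the median shift is -3.5 kcal/mol, with eight of ten between -4.5 kcal/mol and -3.1 kcal/mol; this step, one of those counted, lies inside that span.

As to a further step of the class, the class's rule gives that step's reaction energy at ωB97M-V/def2-TZVP as the one at M06-2X/def2-TZVP less 3.5 kcal/mol, give or take 1.0 kcal/mol, as far as that span reaches from the median; such a margin covers the move from one level to the other and says nothing of the error left at the second.

This step by the rule: -72.9 kcal/mol less 3.5 kcal/mol comes to -76.4 kcal/mol, against -76.1 kcal/mol at ωB97M-V/def2-TZVP; the two values lie 0.3 kcal/mol apart, inside the margin.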